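The 3,5-difluorophenyl member is drawn as `C[C:9]([CH3:5])=[CH:1][CH-:4][N+:6]#[C:3]c1cc(F)cc(F)c1>>C[C:9](=[CH2:5])/[CH:1]=[CH:4]\[N:6]=[CH:3]\c1cc(F)cc(F)c1` and the cyano member as `C[C:9]([CH3:5])=[CH:1][CH-:4][N+:6]#[C:3]C#N>>C[C:9](=[CH2:5])/[CH:1]=[CH:4]\[N:6]=[CH:3]\C#N`. Taken from left to right as drawn, each of the two reactions is a [1,6] shift of hydrogen from a methyl group, cis to the dipole on the far carbon of the vinyl group, to the nitrile carbon of a C-vinyl nitrile ylide, giving a 2-azatriene.

Both reactions share one labelled skeleton, a chain that runs from C9 through C1, C4 and N6 to C3. On the left-hand side of each stands the ylide: C9 bears two methyl groups, one of which is C5 with H5 among its hydrogens, C4 carries the formal negative charge, N6 carries the formal positive charge, and C3 is triply bonded to nitrogen. On the right-hand side stands the azatriene, which has no formal charges. In both reactions, the H5-C3 bond forms and the H5-C5 bond breaks. C5-C9 rises to a double bond, so the former methyl carbon C5 is a methylene end. C1-C4 also rises to a double bond, and C9-C1 drops to a single bond. The triple bond at C3 appears as a double bond to nitrogen on the right-hand side. The one group that is changed stands directly on C3, an atom whose bonds change, on both sides of each reaction. In the 3,5-difluorophenyl member this group is a ring joined to C3 through a ring carbon, with its two fluorine atoms at the meta positions, away from C3. In the cyano member it is a cyano group joined to C3 through its carbon.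

The level B3LYP-D3(BJ)/def2-SVP and the gas phase are common to the four reaction energies; lower means more negative or less positive, and a lower member is named only where the two differ by more than 1.0 kcal/mol; neither kind of energy has structures of its own: structures and harmonic frequencies are those of B3LYP-D3(BJ)/def2-SVP; one definition serves both members: right-hand side less left-hand side, taken between the reactant and the product, each at its lowest located minimum; in the zero-point-corrected energy each molecule's electronic energy is raised by the zero-point energy of its harmonic vibrations. The 3,5-difluorophenyl member has a reaction energy of -25.3 kcal/mol in electronic energy, the cyano member one of -21.4 kcal/mol; the difference comes to 3.9 kcal/mol, and the lower value belongs to the 3,5-difluorophenyl member. The 3,5-difluorophenyl member's reaction energy in the zero-point-corrected energy amounts to -24.0 kcal/mol, the cyano member's to -20.5 kcal/mol; the two differ by 3.5 kcal/mol, with the 3,5-difluorophenyl member the lower. Subtracting the 3,5-difluorophenyl member's reaction energy from the cyano member's gives the energy of a formal exchange: the cyano member's reaction forwards, the 3,5-difluorophenyl member's backwards. The 3,5-difluorophenyl member's reaction energy shifts by +1.3 kcal/mol between electronic energy and the zero-point-corrected energy; the cyano member's shifts by +0.9 kcal/mol; that takes the difference from +3.9 kcal/mol to +3.5 kcal/mol: a change of 0.4 kcal/mol. From 113 reactions of this class 123 pairs were formed and counted: one reaction energy shifts by 1.0 kcal/mol and a pair's difference by 0.2 kcal/mol (median sizes); in eight pairs out of ten the difference changes by 0.3 kcal/mol at most; for the 88 pairs that can be ranked in electronic energy, the ranking in the zero-point-corrected energy is the same in 85, reversed in none and too close to call in 3; the pairs counted for the class include this pair. Looking ahead to the next pair of this class, the difference in electronic energy serves as the estimate in the zero-point-corrected energy, to within 0.3 kcal/mol eight times out of ten; in 85 of the 88 ranked pairs the lower member stays the same; single reaction energies are shifted at least twice as much, 1.0 kcal/mol against 0.2 kcal/mol in the median; the 0.3 kcal/mol reflects how the differences scatter, not how accurate the harmonic treatment is. This pair's own difference changes by 0.4 kcal/mol between the two settings, outside the rule's 0.3 kcal/mol; and the 3,5-difluorophenyl member keeps the lower reaction energy from electronic energy to the zero-point-corrected energy.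

How often such an estimate holds was counted on some computed cases of the class; for further cases it may hold less often.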